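`BrC=[C:5]=[O:2].O=[C:3]=[CH:1]C(F)(F)F`

Two bonds have to be made, C1-C5 and C3-O2, and two double bonds, C1-C3 and C5-O2, have to become single, all read from the labels of the reaction as drawn: `BrC=[C:5]=[O:2].O=[C:3]=[CH:1]C(F)(F)F>>O=[C:3]1[O:2]/[C:5](=C/Br)[C@H:1]1C(F)(F)F`. The step drawn here, read from left to right, is a [2+2] cycloaddition of two ketenes to a 4-alkylidene beta-lactone (the diketene type).

The bromine-bearing molecule, `BrC=[C:5]=[O:2]`, is a ketene with one hydrogen and one bromine on its terminal carbon. C5 is its central carbon, double-bonded to that terminal carbon on one side and to O2 on the other. The second molecule, `O=[C:3]=[CH:1]C(F)(F)F`, is a ketene as well. Its central carbon is C3, which carries one double bond to an unlabelled oxygen and another to C1. C1 is the terminal carbon of this ketene, and it bears one hydrogen and the trifluoromethyl group.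

Each ketene puts in one of its two double bonds. From the bromine-bearing ketene, the C5-O2 bond takes part, and the double bond from C5 to the carbon with the bromine stays out of the change. From the trifluoromethyl ketene, the C1-C3 bond takes part, and the double bond from C3 to the unlabelled oxygen stays out of the change.

C1-C5 forms, joining the terminal carbon of one ketene to the central carbon of the other, and C3-O2 forms as well. C1-C3 drops to a single bond, and C5-O2 drops to a single bond.

What is new in `O=[C:3]1[O:2]/[C:5](=C/Br)[C@H:1]1C(F)(F)F` is a four-membered lactone ring. C3 now bears O2 and keeps its carbonyl oxygen, C5 bears O2 and C1 and keeps its exocyclic double bond to the carbon with the bromine, and C1 has become a stereocentre with its hydrogen and the trifluoromethyl group.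

Counted from the separated molecules: electronic energies, gas phase, geometries from B3LYP-D3(BJ)/def2-SVP throughout. Between B3LYP/def2-SVP and B3LYP-D3(BJ)/def2-SVP this step's barrier moves by -5.8 kcal/mol: from 28.9 kcal/mol to 23.1 kcal/mol. In its class, 266 steps computed alike, the same change comes to -6.1 kcal/mol in the median and to between -7.6 kcal/mol and -4.8 kcal/mol in eight of ten: this step lies inside that span. For a next step of this class computed alike: add the class's median to the barrier at B3LYP/def2-SVP and allow for 1.5 kcal/mol: so near the sum came to the barrier at B3LYP-D3(BJ)/def2-SVP in eight of ten or more of these steps. Tried on this step: 22.8 kcal/mol expected, 23.1 kcal/mol found at B3LYP-D3(BJ)/def2-SVP: off by 0.3 kcal/mol, inside the allowance.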